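`C[CH:6]=[C:7]=O.O[C:1](O)=[O:9]`

We begin with what sits on the reacting atoms. C6 carries a methyl group and a hydrogen, and it is doubly bound to C7. C7 carries a doubly bound oxygen. C1 carries two hydroxyl groups and is doubly bound to O9. We write the step on the board as `C[CH:6]=[C:7]=O.O[C:1](O)=[O:9]>>C[CH:6]1[O:9][C:1](O)(O)[C:7]1=O`. The bonds C7-C1 and C6-O9 form, while C6-C7 and C1-O9 each drop to a single bond. The product as drawn holds a four-membered ring.

What should we look for in these structures? The forecaster reasoned that C6 and O9 would both act as donors. It reasoned that C7 and C1 would both act as acceptors, and that the new bonds would link like to like. In the forecaster's view, neither partner could lead with a clean attack. The two hydroxyl groups should dull C1 as an acceptor. The four-membered ring should also work against the step. The forecaster expected a high barrier from all this. The forecaster argued that the lone pairs of O9 should engage C6 more readily than C1 could approach C7, and that C6-O9 should therefore change before C7-C1. The forecaster concluded that a four-membered product with little driving force would put the transition state late. It expected a single stage with no hidden intermediate.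

Now we walk the path. Barriers are counted from the complex of the two partners; unless something else is named they are given in electronic energy, in the gas phase, at B3LYP-D3(BJ)/def2-SVP. The bond orders are of Wiberg's kind, in the IAO basis.

The atoms we watch are C7, C1, C6 and O9. At 2% of the stretch of the path in which the bonds change the electronic energy at B3LYP-D3(BJ)/def2-SVP in the gas phase is 48.3 kcal/mol above the complex of the two partners, with C7-C1 at 2.18 Å (bond order 0.08), C6-O9 at 2.29 Å (0.02).

Where does the transition state lie? The transition state comes at 37% of the stretch of the path in which the bonds change. And how do the two new bonds stand there? At the transition state, C6-O9 is less advanced than C7-C1. As for the position of this saddle point, the blind forecast that the transition state would be late does not hold: judged by how far the bond changes have come at the transition state, 38% on average (under 40% early, over 60% late), the transition state is early; the per cent of the stretch says where it lies on the way, which is another measure.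

How high is the climb? The calculation gives an 80.6 kcal/mol barrier in electronic energy above the complex of the two partners at ωB97M-V/def2-TZVP//B3LYP-D3(BJ)/def2-SVP in the gas phase. Beside it we write a 79.0 kcal/mol barrier in electronic energy above the complex of the two partners at B3LYP-D3(BJ)/def2-SVP in the gas phase. The blind forecast of 40.0 kcal/mol for the barrier in electronic energy above the complex of the two partners at B3LYP-D3(BJ)/def2-SVP in the gas phase came out 39.0 kcal/mol too low.

Do the bonds change together or one after the other? C7-C1 reaches half of its change at 37% of the stretch of the path in which the bonds change. C6-O9 reaches half of its change at 48% of that stretch. The blind forecast that C6-O9 would change before C7-C1 along the path has the numbers leaning against it: they put C7-C1 ahead, though not by enough on every measure for a firm call. Turning to the shape of the path, the forecast that the path would run in one stage holds: the path has a single stage.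

We come back to C7-C1 and C6-O9 once more. At 98% of the stretch of the path in which the bonds change the electronic energy at B3LYP-D3(BJ)/def2-SVP in the gas phase is 35.2 kcal/mol above the complex of the two partners, with C7-C1 at 1.56 Å (bond order 0.86), C6-O9 at 1.74 Å (0.81).

At 98% of that stretch the path is not yet at its end: the energy there lies 16.9 kcal/mol above the minimum at the product end of the path. The step carries an 18.3 kcal/mol reaction energy in electronic energy between the minima at the two ends of the path at B3LYP-D3(BJ)/def2-SVP in the gas phase.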